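Two bonds are at stake in the step `C/[CH:9]=[C:8](/O)[C@@H:4](N)[CH:7]=O>>C[C@@H:9]([CH:7]=O)/[C:8](O)=[CH:4]/N`: C7-C9 forms and C4-C7 breaks. In the reactant, C4 is bonded to the amino nitrogen, to C8 and to the formyl carbon C7, while C9 is the carbon that bears the methyl group and is doubly bonded to C8, the carbon with the hydroxyl group. In the product, C9 is bonded to the methyl carbon, to C8 and to C7, and the formyl group is intact on its new carbon. In the same step C8-C9 drops to a single bond and C4-C8 rises to a double bond. At the saddle point the reacting atoms C4, C7, C8 and C9 form a ring of four atoms.

The saddle point and the minima on both sides were optimised at B3LYP-D3(BJ)/def2-SVP in the gas phase. Each remaining level enters as a single point on those structures. How high is the barrier to this migration of the formyl group, and how far does that number differ from level to level? What separates the two ends of the path at each level? The discussion concerns these levels and this one saddle point.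

Unless something else is named, an energy here is an electronic energy at B3LYP-D3(BJ)/def2-SVP in the gas phase, and a barrier is counted from the minimum at the reactant end of the path. For the passage of C7 from C4 to C9, the calculation gives a 47.6 kcal/mol barrier in electronic energy above the minimum at the reactant end of the path at B3LYP-D3(BJ)/def2-SVP in the gas phase. The step as a whole comes with a reaction energy of -6.9 kcal/mol in electronic energy between the minima at the two ends of the path at B3LYP-D3(BJ)/def2-SVP in the gas phase.

Next in order stands the single point that shares its basis set with the level of the geometries, and it yields a 47.8 kcal/mol barrier in electronic energy above the minimum at the reactant end of the path at B3LYP/def2-SVP//B3LYP-D3(BJ)/def2-SVP in the gas phase. For the step as a whole it yields a reaction energy of -6.6 kcal/mol in electronic energy between the minima at the two ends of the path at B3LYP/def2-SVP//B3LYP-D3(BJ)/def2-SVP in the gas phase. Set against B3LYP-D3(BJ)/def2-SVP, B3LYP/def2-SVP//B3LYP-D3(BJ)/def2-SVP moves the barrier, counted from the minimum at the reactant end of the path, by 0.3 kcal/mol, which counts as about the same, both in electronic energy in the gas phase.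

The last single point on the same structures comes to a 46.2 kcal/mol barrier in electronic energy above the minimum at the reactant end of the path at M06-2X/def2-TZVP//B3LYP-D3(BJ)/def2-SVP in the gas phase. The two ends of the path are then separated by a reaction energy of -6.0 kcal/mol in electronic energy between the minima at the two ends of the path at M06-2X/def2-TZVP//B3LYP-D3(BJ)/def2-SVP in the gas phase. Set against B3LYP-D3(BJ)/def2-SVP, M06-2X/def2-TZVP//B3LYP-D3(BJ)/def2-SVP lowers the barrier, counted from the minimum at the reactant end of the path, by 1.3 kcal/mol, both in electronic energy in the gas phase.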